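A: We begin at the reactant end of the path, with `[H]/N=C(\N)C(=C)N=C`, and the step to draw is `[H]/N=[C:3](\N)[C:5](=C)[N:4]=[CH2:9]>>[H]/N=[C:3](\N)[CH2:9][N:4]=[C:5]=C`.

B: Read the left side for me, atom by atom.

A: C3 carries an imine nitrogen and an amino nitrogen, and it is bonded to C5. C5 bears a terminal methylene through a double bond and is bonded to N4 through a single one. N4 is double-bonded to C9, a methylene carbon.

B: And the right side?

A: C3 is bonded to C9, C9 to N4, and N4 to C5 through a double bond. C5 is double-bonded to its terminal methylene as well, so it stands between two double bonds. Both sides are neutral and hold the same atoms.

B: Then which bonds have to change?

A: C3-C9 forms and C3-C5 breaks. C5-N4 rises to a double bond and C9-N4 drops to a single bond. All four belong to the same step.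

B: And what stays as drawn?

A: Both nitrogens stay on C3, and the terminal methylene stays on C5. The group that travels is C3 with its two nitrogens, from C5 over to C9. At the transition state the reacting atoms form a ring of four atoms, and those atoms are C3, C5, N4 and C9.

B: What do the numbers refer to?

A: Energies are given in electronic energy at B3LYP-D3(BJ)/def2-SVP in the gas phase, unless something else is named, and a barrier is counted from the minimum at the reactant end of the path. By bond order is meant the Wiberg bond order in the IAO basis, by charge the IAO charge.

B: What are C3-C9 and C3-C5 on the way up?

A: In the calculation, 3% into the stretch of the path in which the bonds change, the electronic energy at B3LYP-D3(BJ)/def2-SVP in the gas phase stands at 42.7 kcal/mol above the minimum at the reactant end of the path; C3-C9 is 2.32 Å long (bond order 0.03), C3-C5 is 1.64 Å long (0.89).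

B: Where does the transition state lie?

A: On the computed path, the transition state lies at 47% of the stretch of the path in which the bonds change.

B: How far have the two bonds gone in bond order there?

A: The two forming and breaking bonds have made 47% of their change in bond order at the transition state, on average: by that measure (under 40% early, over 60% late) it is central; where it lies on the way, in per cent of the stretch, is another measure. The path runs in one stage.

B: And how high is the barrier?

A: The calculation arrives at an 88.7 kcal/mol barrier in electronic energy above the minimum at the reactant end of the path at B3LYP-D3(BJ)/def2-SVP in the gas phase. Beside it stands an 89.6 kcal/mol barrier in electronic energy above the minimum at the reactant end of the path at ωB97M-V/def2-TZVP//B3LYP-D3(BJ)/def2-SVP in the gas phase.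

B: Now C3-C9 and C3-C5 on the way down?

A: Along the computed path, 97% into the stretch of the path in which the bonds change, the electronic energy at B3LYP-D3(BJ)/def2-SVP in the gas phase stands at 38.3 kcal/mol above the minimum at the reactant end of the path; C3-C9 is 1.69 Å long (bond order 0.90), C3-C5 is 2.24 Å long (0.05). The point at 97% of that stretch is not the path's end: its energy stands 34.1 kcal/mol above the minimum at the product end of the path. The calculation gives a 4.2 kcal/mol reaction energy in electronic energy between the minima at the two ends of the path at B3LYP-D3(BJ)/def2-SVP in the gas phase.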